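The fused bicycle, the methoxypyridine and the pyrazole stay the same on both sides of this step, and no bond forms or breaks. The molecule is this: `[CH:6]1([n:1]2[n:4]cc(-c3ncnc4c3CN(CC4)c3cc(C)c(nc3)OC)c2)[CH2:7][CH2:8][O:2][CH2:5][CH2:3]1`. The moving part is the saturated ether ring, C7-C8-O2-C5-C3-C6, with O2 opposite C6, and C6 carries the pyrazole through N1. What happens here is a tetrahydropyran ring leaving its chair. Around the ring, C5 and C8 flank O2, while C3 and C7 flank C6. N1 on C6 is axial in the starting chair, and whether this chair is the lower of the two was not computed. Both geometries and energies were taken from the neural network potential OrbMol v2.

The forecaster looked at the drawing and reasoned from the parent ring. A plain saturated ether ring of this kind, the forecaster thought, paid a fair price to reach the crest on the way out of the chair and then settled in a twist-boat at a lesser price, and the ring oxygen trimmed both costs against cyclohexane, because the shorter carbon-oxygen bonds and the missing hydrogens on O2 eased the eclipsing at the crest. This start, however, was not the best chair: with N1 axial on C6, the pyrazole sat over the axial hydrogens on C5 and C8, though being flat it could turn edge-on and soften that contact. The forecaster reasoned that part of this strain would be released as the ring twisted, with the substituent moving to a roomy pseudo-equatorial place. Crest and end point were therefore both placed below those of the parent ring, the end point by more, as the substituent was only partly released at the crest. The fused bicycle and the methoxypyridine seemed too far away to matter beyond small changes in dispersion, and the polarity of the pyrazole was judged to change little relative to the ring oxygen.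

From the chair the ring goes over to a twist-boat. The total pucker of the ring is 0.56 Å in the chair, 0.55 Å at the top and 0.75 Å in the twist-boat. A turn about N1-C6 comes with the motion. The measure is gas-phase electronic energy, from the first minimum, except where stated. The step takes a climb of 9.8 kcal/mol in electronic energy to the saddle point. A single initial conformer lies behind the barrier. Counted from the start, the final form is 4.4 kcal/mol higher in electronic energy, which leaves 5.4 kcal/mol in electronic energy for the reverse step. Adding the thermal terms gives a free energy barrier of 9.5 kcal/mol at 298 K (low modes after Grimme), and in free energy at 298 K the end lies at 4.1 kcal/mol against the start. The potential was built to copy ωB97M-V in def2-TZVPD. Set beside the forecast, the guess for the barrier in electronic energy, 9.5 kcal/mol, ended up 0.3 kcal/mol too low, and for the end minus the start in electronic energy the guess was 4.2 kcal/mol, 0.2 kcal/mol too low. The step stops before the inverted chair, which was not calculated.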